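How do these two molecules join into one ring, and what happens to their bonds on the way there?

Let us take it slowly and begin at the reactant end of the path, with the two molecules as drawn on the left of this equation: `CC[C:4]#[N+:3][CH2-:9].C[C:6](C1OCCO1)=[CH2:5]>>CC[C:4]1=[N:3][CH2:9][C@@:6](C)(C2OCCO2)[CH2:5]1`. One molecule is a short chain. C9 is a methylene end with a formal negative charge, and it is bonded to N3, which has a formal positive charge. N3 is joined to C4 by a triple bond, and C4 carries an ethyl group. In the other molecule, a terminal methylene carbon, C5, is double-bonded to C6. C6 carries a methyl group and a ring substituent. That substituent has five ring atoms, two of them oxygen, and the drawing leaves it unchanged.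

Now read across the arrow. On the right, C4 is bonded to C5 and C9 is bonded to C6. Two bonds form, then: C4-C5 and C9-C6. C5-C6 drops to a single bond. N3 and C4 are joined by a double bond on the right, and C6 now has four carbon neighbours. The new ring has five atoms, one of them nitrogen.

The step drawn here, read from left to right, is a 1,3-dipolar cycloaddition of a nitrile ylide to an alkene.

Before we walk along the path, we need the terms of the account. Here the level is B3LYP-D3(BJ)/def2-SVP in the gas phase, energies are told in electronic energy and a barrier is measured from the complex of the two partners, save where something else is named. For the bonds, the charges are IAO charges and the bond orders are of Wiberg's kind, in the IAO basis.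

Walk along the path now. Keep your eye on C4 with C5 and on C9 with C6: at 25% of the stretch of the path in which the bonds change, the electronic energy at B3LYP-D3(BJ)/def2-SVP in the gas phase is 8.2 kcal/mol above the complex of the two partners, with C4-C5 at 2.59 Å (bond order 0.12), C9-C6 at 2.80 Å (0.09).

Where does the transition state lie? The transition state is reached at 42% of the stretch of the path in which the bonds change. The climb to it comes out as a 9.6 kcal/mol barrier at B3LYP-D3(BJ)/def2-SVP in the gas phase, in electronic energy, above the complex of the two partners. Beside that stands a 10.9 kcal/mol barrier at ωB97M-V/def2-TZVP//B3LYP-D3(BJ)/def2-SVP in the gas phase, in electronic energy, above the complex of the two partners.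

How far have the two forming bonds come there? At the transition state the two forming bonds stand, on average, at 23% of their change in bond order; under 40% counts as early and over 60% as late, so it is early; the per cent of the stretch measures something else, the place on the way. And which of C4-C5 and C9-C6 has come further at that saddle point? C4-C5 and C9-C6 are about equally far along at the transition state.

Do those two bonds change together or one after the other? Along the path C4-C5 and C9-C6 change together. Along the path the bonds change in one stage. Bond by bond, C4-C5 is half changed at 59% of the stretch of the path in which the bonds change, and C9-C6 is half changed at 61% of that stretch.

Now back to C4 with C5 and C9 with C6: at 74% of the stretch of the path in which the bonds change, the electronic energy at B3LYP-D3(BJ)/def2-SVP in the gas phase is 9.0 kcal/mol below the complex of the two partners, with C4-C5 at 2.04 Å (bond order 0.72), C9-C6 at 2.05 Å (0.69).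

From the point at 74% of that stretch the energy has 57.1 kcal/mol yet to fall to the minimum at the product end of the path. The calculation gives a reaction energy of -66.1 kcal/mol at B3LYP-D3(BJ)/def2-SVP in the gas phase, in electronic energy, between the minima at the two ends of the path. This step's reaction energy is better taken from ωB97M-V/def2-TZVP, which on the same geometries gives -74.6 kcal/mol.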